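We begin at the reactant end of the path, with both molecules drawn whole on the board: `c1n[c:5](C2OCCO2)[n:2][n:7][cH:6]1.CO[C:8]#[CH:3]>>CO[c:8]1[c:5](C2OCCO2)nc[cH:6][cH:3]1.[N:2]#[N:7]`. On the left we have the six-membered ring `[cH:6]1cn[c:5](C2OCCO2)[n:2][n:7]1`, which holds three nitrogen atoms, with N2 and N7 bonded to each other. C5 lies between N2 and the third nitrogen and carries a five-membered ring with two oxygen atoms, the dioxolane ring; C6 is bonded to N7 and bears a hydrogen. Its partner is the alkyne `[CH:3]#[C:8]OC`, with the methoxy group on C8 and a hydrogen on C3. Reading across the arrow, two bonds form, C6-C3 and C5-C8, and two break, C6-N7 and N2-C5. N2 and N7 leave as dinitrogen, `N#N`, and the new six-membered ring `CO[c:8]1[cH:3][cH:6]cn[c:5]1C1OCCO1` has one nitrogen atom, with the methoxy group on C8 and the dioxolane ring on C5 as neighbours.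

The step drawn here, read from left to right, is a Diels-Alder reaction of a triazine or pyridazine with an alkyne in which dinitrogen leaves in the same kinetic step. From the saddle point the path followed at this level leads down to the aromatic ring and dinitrogen and passes the bicyclic adduct's geometry without stopping at a minimum.

Two conventions go on the board next. The level is B3LYP-D3(BJ)/def2-SVP in the gas phase, the energies are given in electronic energy and a barrier is counted from the complex of the two partners, unless something else is named. By bond order is meant the Wiberg bond order in the IAO basis.

The atoms to watch are C6 and C5 in the ring, with C3 and C8 as their partners. 1% into the stretch of the path in which the bonds change, the electronic energy at B3LYP-D3(BJ)/def2-SVP in the gas phase stands at 18.5 kcal/mol above the complex of the two partners; C6-C3 is 2.36 Å long (bond order 0.12), C5-C8 is 2.65 Å long (0.07), C6-N7 is 1.34 Å long (1.42), N2-C5 is 1.35 Å long (1.39).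

Where on the way to the new bonds C6-C3 and C5-C8 does the transition state lie? The transition state is reached at 14% of the stretch of the path in which the bonds change. How high is that saddle point? The calculation has a barrier of 26.7 kcal/mol above the complex of the two partners, in electronic energy at B3LYP-D3(BJ)/def2-SVP in the gas phase. Beside it stands a barrier of 30.0 kcal/mol above the complex of the two partners, in electronic energy at ωB97M-V/def2-TZVP//B3LYP-D3(BJ)/def2-SVP in the gas phase. How far have the bond changes come at that point? Judged by how far the bond changes have come at the transition state, 19% on average (under 40% early, over 60% late), the transition state is early; the per cent of the stretch says where it lies on the way, which is another measure.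

Do C6-C3, C5-C8, C6-N7 and N2-C5 change together or one after the other? Along the path C5-C8 changes before C6-N7, and along the path C6-C3 changes before N2-C5. Turning to the ring bonds that break, along the path C6-N7 and N2-C5 change together. For the two new bonds, C6-C3 reaches half of its change at 23% of the stretch of the path in which the bonds change, and C5-C8 reaches half of its change at 35% of that stretch. The path runs in two stages through a single transition state, with no minimum between them.

The bonds to look at now are C6-N7 and N2-C5, the two that tie N7 and N2 to the ring. 98% into the stretch of the path in which the bonds change, the electronic energy at B3LYP-D3(BJ)/def2-SVP in the gas phase stands at 66.5 kcal/mol below the complex of the two partners; C6-C3 is 1.41 Å long (bond order 1.38), C5-C8 is 1.42 Å long (1.25), C6-N7 is 2.33 Å long (0.09), N2-C5 is 2.27 Å long (0.10). At 98% of that stretch the path is not yet at its end: the energy there lies 33.3 kcal/mol above the minimum at the product end of the path. The calculation finds a reaction energy that comes to -99.8 kcal/mol between the minima at the two ends of the path, in electronic energy at B3LYP-D3(BJ)/def2-SVP in the gas phase.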